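You asked which bonds change in this step, and the drawing answers that first. `[Rh+2:2]<-1<-2<-3<-4(<-[cH]5[cH]1[cH]4[cH-]2[cH]35)([O:5]C(=[O:4])C(C)(C)C)<-[n:1]1c(cc(c2c([nH]c([nH:7]c12)=S)=O)-c1ccc(Cl)cc1)-c1cccc[cH:3]1>>[Rh+2:2]1<-2<-3<-4<-5(<-[O:5]=C(C(C)(C)C)[OH:4])(<-[n:1]6c7c(c(-c8ccc(cc8)Cl)cc6-c6[c:3]1cccc6)c(=O)[nH]c(=S)[nH:7]7)<-[cH]1[cH]5[cH-]2[cH]4[cH]13` By the drawing, Rh2-C3 and H3-O4 form, and C3-H3 breaks. The step is a carbon-hydrogen cleavage at rhodium in which a bound carboxylate takes the hydrogen. In the starting complex Rh2 bears cyclopentadienyl and pivalate. Behind the energies and structures stands the neural network potential OrbMol v2. Now read the drawing from the metal outward. O5 of the pivalate holds Rh2, and O4 is its carbonyl oxygen. The other ligand reaches Rh2 through N1 of a pyridine ring. A phenyl ring on the carbon beside N1 bears C3 and its H3. A second ring, fused to the pyridine, carries a thione and a carbonyl, and H7 sits on its nitrogen beside the ring junction. The new bond closes a five-membered ring through Rh2, N1 and C3.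

The drawing leaves a few things open. Does C3 already sit near the metal? At the start C3 is within reach of Rh2, a contact that is not drawn. In the reactant form Rh2-C3 is 2.50 Å, at the transition state 2.20 Å, in the product form 2.03 Å. How does H3 pass from carbon to oxygen? In the reactant form C3-H3 is 1.09 Å, at the transition state 1.29 Å. H3-O4 is 1.38 Å in the transition structure and 0.98 Å in the product form. Does it travel in line? The angle C3-H3-O4 measures 166° at the saddle. What happens to the hold on O5 meanwhile? At the transition state Rh2-O5 measures 2.06 Å; it is 2.02 Å in the reactant form and 2.13 Å in the product form. At the saddle point the angle O5-Rh2-C3 comes to 102°. Does the new ring take shape around N1? Rh2-N1 passes from 2.10 Å through 2.10 Å in the transition state to 2.09 Å. The angle N1-Rh2-C3 passes from 77° in the transition state to 79° in the product form. Does H7 stay in touch with the pivalate? H7···O5 passes from 2.2 Å in the reactant form to 2.1 Å in the transition structure and to 2.5 Å in the product form.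

Now for the energies, with a few terms of the count set out beforehand. OrbMol v2 aims to copy ωB97M-V/def2-TZVPD; a small network trained at that level on similar steps corrected the electronic energies. The electronic energies include no zero-point energy, and a hydrogen moves in this step. The whole holds a single positive charge in all, with no counterion. The barrier starts from the form with a free carboxylate arm, not from the chelate. Values are gas-phase electronic energy, measured from the starting form. The path crosses a saddle point 4.2 kcal/mol above the start. A single starting conformer stands behind the barrier. The end lies 15.6 kcal/mol below the start.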